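Bonds to make and break in `O=[N+]([O-])c1ccc([C:3](=[O:6])[SiH3:5])cc1>>O=[N+]([O-])c1ccc([C:3][O:6][SiH3:5])cc1`: Si5-O6 forms and Si5-C3 breaks, so silicon moves from carbon to oxygen, and C3-O6 drops to a single bond. The starting molecule is an acylsilane. C3 is its carbonyl carbon and has three neighbours: O6, Si5 and a carbon of a benzene ring, with no hydrogen on it. O6 has C3 as its one neighbour. Si5 carries three hydrogens, and C3 is its one carbon neighbour. The ring has a nitro group para to C3, drawn with a positive nitrogen, one doubly bonded oxygen and one negative oxygen. The other four ring positions carry hydrogen. In the product O6 bears C3 and Si5, one single bond each; C3 bears just O6 and the ring carbon, which makes it a carbene carbon; and Si5 bears O6 in place of C3. As drawn, this reaction is a 1,2-shift of silicon from carbon to oxygen in an acylsilane; a card (the numbers of one class's reactions, counted together) of that class is counted over 48 such reactions that we have computed ourselves; they all start from an acylsilane with three hydrogens or three methyl groups on silicon, or an acetylsilane with two hydrogens and a carbon group on silicon. The level is ωB97M-V/def2-TZVP//B3LYP-D3(BJ)/def2-SVP in the gas phase, the energies are electronic, and a barrier counts from the minimum at the reactant end of the path. The card's median barrier is 29.3 kcal/mol, and eight of ten of its barriers lie between 27.7 kcal/mol and 30.5 kcal/mol. For a member left out, the estimate by the others' median lies 0.9 kcal/mol from its calculated barrier on the mean; it comes within two kcal/mol for 85% of the members. This reaction's own estimate, made without it, is 29.3 kcal/mol. This reaction's own calculation finds a barrier of 29.4 kcal/mol. Of the card's barriers eight in ten fill a range, and this one lies inside it. The estimate missed by 0.1 kcal/mol, too low; that is smaller than the card's mean error of 0.9 kcal/mol. At the saddle point, Si5-O6 measures 1.81 Å to 1.89 Å in eight of ten of the card's reactions, 1.84 Å by the card's estimate and 1.83 Å in the calculation; Si5-C3 measures 2.04 Å to 2.09 Å in eight of ten of the card's reactions, 2.06 Å by the card's estimate and 2.05 Å in the calculation.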